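`C[N+:1]([CH-:8][C:6](C1CC1)=[CH2:5])=[CH2:7]>>C[N:1]1[CH:8]=[C:6](C2CC2)[CH2:5][CH2:7]1`

`CC(C)(C)O[C:6](=[CH2:5])[CH-:8][N+:1](C)=[CH2:7]>>CC(C)(C)O[C:6]1=[CH:8][N:1](C)[CH2:7][CH2:5]1`

The pair shown is made of two reactions of a single class: each time, from left to right as drawn, a 1,5-electrocyclisation of a C-vinyl azomethine ylide.

One group separates the two structures: the cyclopropyl member carries a cyclopropyl ring on C6, and the tert-butoxy member carries a tert-butoxy group on C6, joined to that carbon through its oxygen. On the left-hand side of each reaction stands an open chain with two formal charges, positive on N1 and negative on C8. N1 bears a methyl group and a double bond to the methylene carbon C7; C8 links N1 to C6, and C6 holds a double bond to the methylene end C5. On the right-hand side stands a neutral five-membered ring made of N1, C8, C6, C5 and C7. In both members, C7-C5 forms as a new single bond and closes that ring, C8-C6 rises to a double bond, and C6-C5 and N1-C7 each drop to a single bond. Both formal charges are gone on the right-hand side. On each side the changed group stands directly on C6, an atom whose bonds change. On the left that atom is the chain carbon between C8 and C5; on the right it is the ring carbon double-bonded to C8. C6 is no end of the new bond: the group stands next to C5, one of its two ends, and C7 is no neighbour of C6.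

Both reaction energies are defined alike: the difference between the reactant and the product, each at its lowest located minimum, with the left-hand side subtracted; the structures of reactants and products were optimised once, in the gas phase, and both media use them; a difference of 1.0 kcal/mol or less is too close to call; above that, the lower reaction energy is the more negative or less positive one; only the medium changes; the reaction energies stay electronic and at B3LYP-D3(BJ)/def2-SVP.

The reaction energies in the gas phase are -40.0 kcal/mol (the cyclopropyl member) and -35.6 kcal/mol (the tert-butoxy member); the two differ by 4.4 kcal/mol, with the cyclopropyl member the lower.

For the reaction energy in a conductor-like polarizable continuum model of toluene the calculation returns -38.8 kcal/mol for the cyclopropyl member and -34.6 kcal/mol for the tert-butoxy member, so that the cyclopropyl member lies 4.2 kcal/mol lower.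

The tert-butoxy member's reaction energy less the cyclopropyl member's equals the energy of an exchange on paper, in which the tert-butoxy member's reaction runs forwards and the cyclopropyl member's backwards.

On going from the gas phase to the conductor-like model of toluene the reaction energy of the cyclopropyl member shifts by +1.2 kcal/mol, the one of the tert-butoxy member by +1.0 kcal/mol; the difference was +4.4 kcal/mol and becomes +4.2 kcal/mol: a change of 0.2 kcal/mol.

Within the class (154 counted pairs from 112 reactions), the median sizes are 0.8 kcal/mol for the shift of a reaction energy and 0.4 kcal/mol for the change of a difference; in eight pairs out of ten the change stays at 0.7 kcal/mol or less; 132 pairs can be ranked in the gas phase, and in the conductor-like model of toluene the ranking is unchanged in 125, reversed in none and lost, as too close, in 7; this pair is one of the pairs counted for the class.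

For one more pair from the class, no correction is applied: the difference in the gas phase is taken over in the conductor-like model of toluene, and eight times out of ten that misses by 0.7 kcal/mol or less; in 125 of the 132 ranked pairs the lower member stays the same; one reaction energy alone shifts by 0.8 kcal/mol in the median, at least double the 0.4 kcal/mol of a difference; what is measured is the change of medium, not the error of the continuum model.

In this pair the difference changes by 0.2 kcal/mol, within the rule's 0.7 kcal/mol; the cyclopropyl member stays the lower member, in the gas phase and in the conductor-like model of toluene.

How often such an estimate holds was counted on some computed cases of the class; for further cases it may hold less often.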